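`C/[N:7]=[CH:4]/[CH:9]=[C:6](/C)[O:8][C:1](C)=O>>C[N:7](/[CH:4]=[CH:9]\[C:6](C)=[O:8])[C:1](C)=O`

`CC[C:4](/[CH:9]=[C:6](/C)[O:8][C:1](C)=O)=[N:7]\C>>CC/[C:4](=[CH:9]/[C:6](C)=[O:8])[N:7](C)[C:1](C)=O`

Taken from left to right as drawn, the one reaction is a 1,5-shift of an acyl group from oxygen to nitrogen and so is the other.

The single change between the two structures is the group on C4: a hydrogen atom in the hydrogen member, an ethyl group in the ethyl member. On the left-hand side of each reaction stands an open chain running N7, C4, C9, C6, O8, with double bonds between N7 and C4 and between C9 and C6, methyl groups on N7 and C6, and the acyl group attached to O8 through C1. On the right-hand side, C1 is attached to N7, and O8 is a carbonyl oxygen on C6. The right-hand side has the new bond N7-C1, and O8-C1 is gone. Along the chain, C6-O8 rises to a double bond and so does C4-C9, while N7-C4 drops to a single bond and so does C9-C6. On each side the changed group sits on C4, an atom whose bonds to N7 and C9 change, and next to N7, the atom that takes the new bond. From C4, O8 lies further off, beyond C9 and C6.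

The structures of reactants and products were optimised once, in the gas phase, and both media use them; the level B3LYP-D3(BJ)/def2-SVP and electronic energy are common to the four reaction energies; reaction energies are ranked with their signs, the more negative being the lower, and not ranked at 1.0 kcal/mol or less apart; right-hand side less left-hand side, taken between the reactant and the product, each at its lowest located minimum: that is either member's reaction energy.

The hydrogen member has a reaction energy of -9.5 kcal/mol in the gas phase, the ethyl member one of -12.3 kcal/mol; the ethyl member's reaction energy is the lower of the two, by 2.8 kcal/mol.

The reaction energies in a conductor-like polarizable continuum model of acetonitrile are -11.4 kcal/mol (the hydrogen member) and -15.0 kcal/mol (the ethyl member); the difference comes to 3.6 kcal/mol, and the lower value belongs to the ethyl member.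

The ethyl member's reaction energy less the hydrogen member's equals the energy of an exchange on paper, in which the ethyl member's reaction runs forwards and the hydrogen member's backwards.

Between the gas phase and the conductor-like model of acetonitrile the shifts in reaction energy are -1.9 kcal/mol for the hydrogen member, -2.7 kcal/mol for the ethyl member; with its sign, the difference is -2.8 kcal/mol before and -3.6 kcal/mol after the change, 0.8 kcal/mol apart.

Within the class (168 counted pairs from 147 reactions), one reaction energy shifts by 2.0 kcal/mol and a pair's difference by 1.1 kcal/mol (median sizes); in eight pairs out of ten the difference changes by 2.2 kcal/mol at most; ranking is possible in the gas phase for 107 pairs: in the conductor-like model of acetonitrile the ranking comes out the same in 82, opposite in 2, too close to call in 23; that count includes this pair.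

For one more pair from the class, no correction is applied: the difference in the gas phase is taken over in the conductor-like model of acetonitrile, and eight times out of ten that misses by 2.2 kcal/mol or less; in 82 of the 107 ranked pairs the lower member stays the same; one reaction energy alone shifts by 2.0 kcal/mol in the median, more than the 1.1 kcal/mol of a difference but short of double; what is measured is the change of medium, not the error of the continuum model.

This pair's own difference changes by 0.8 kcal/mol between the two settings, within the rule's 2.2 kcal/mol; the ranking is the same both times: the ethyl member lies lower in the gas phase and in the conductor-like model of acetonitrile.

How often such an estimate holds was counted on some computed cases of the class; for further cases it may hold less often.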